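An ethyl group sits on one azide nitrogen, and a methyl group and a pyridine ring sit on the two alkyne carbons, in the reaction as drawn: `CC[N:9]=[N+:4]=[N-:6].C[C:7]#[C:1]c1cccnc1>>CC[n:9]1[n:4][n:6][c:7](C)[c:1]1-c1cccnc1`. The step drawn here, read from left to right, is a 1,3-dipolar cycloaddition of an azide to an alkyne.

Which atom carries what? The azide `CC[N:9]=[N+:4]=[N-:6]` is a chain of three nitrogens: N9 bears the ethyl group, N4 stands in the middle with a formal positive charge, and N6 is the end atom with a formal negative charge. The alkyne `C[C:7]#[C:1]c1cccnc1` has its triple bond between C7, which bears the methyl group, and C1, which bears the pyridine ring through a ring carbon separated from the ring nitrogen by one further carbon.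

Which bonds change? Two bonds form: N9-C1 joins the ethyl-bearing nitrogen to the pyridine-bearing carbon, and N6-C7 joins the end nitrogen to the methyl-bearing carbon. N9-N4 and N4-N6 are drawn double in the azide, and C1-C7 is drawn triple in the alkyne. At the saddle point the reacting atoms form a ring of five atoms.

What is new in the product? In `CC[n:9]1[n:4][n:6][c:7](C)[c:1]1-c1cccnc1` a ring runs through N9, N4, N6, C7 and C1. N9 now bears the ethyl group and C1, C7 bears the methyl group and N6, and C1 bears the pyridine ring and N9.

The two barriers told here count from the separated molecules; in this class two molecules meet at the saddle point; all at B3LYP-D3(BJ)/def2-SVP in the gas phase, the geometries and harmonic frequencies too. A barrier with zero-point energy is the electronic barrier plus the change in the energy that vibrations retain at absolute zero. This step's barrier goes from 14.3 kcal/mol in electronic energy to 15.0 kcal/mol with zero-point energy: by +0.7 kcal/mol. Counted over 177 of the class's steps, the correction has a median of +0.7 kcal/mol; the middle four fifths reach from +0.5 kcal/mol to +0.9 kcal/mol; the step told here lies inside that range. A margin of 0.2 kcal/mol around the electronic barrier plus 0.7 kcal/mol took in at least four in five of these steps: keep it for a further step. Applied here the rule yields 15.0 kcal/mol, the calculation 15.0 kcal/mol; that leaves 0.0 kcal/mol, which is inside the margin.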